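`CC(=O)[N-:5][N+:3](C)=[CH2:8].CCC[CH:6]=[CH2:9]>>CCC[C@H:6]1[N:5](C(C)=O)[N:3](C)[CH2:8][CH2:9]1`

`CC(=O)[N-:5][N+:3](C)=[CH2:8].C1CC1[CH:6]=[CH2:9]>>CC(=O)[N:5]1[N:3](C)[CH2:8][CH2:9][C@@H:6]1C1CC1`

Taken from left to right as drawn, the one reaction is a 1,3-dipolar cycloaddition of an azomethine imine to an alkene and so is the other.

Both reactions start from the same azomethine imine. In this molecule N3 carries a methyl group and a double bond to the methylene carbon C8, while N5, bonded to N3, carries an acetyl group. N3 bears a positive formal charge and N5 a negative one. The second molecule on each left-hand side is a terminal alkene, with C9 as its methylene end and C6 as the carbon that bears the substituent. The right-hand side of each reaction is one uncharged molecule with a five-membered ring, running from N5 through N3, C8, C9 and C6 and back to N5. Two bonds form in both reactions: C8-C9 and N5-C6. The double bonds C8-N3 and C9-C6 each drop to a single bond, and the two formal charges are gone. The one group that is changed is the substituent on C6: a propyl group in the propyl member, a cyclopropyl group in the cyclopropyl member. On both sides this group is attached to C6, itself an atom whose bonds change: on the left-hand side C6 is an alkene carbon, on the right-hand side a ring carbon bonded to N5 and C9.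

In the solvent model no structure is relaxed again: reactants and products stand as optimised in the gas phase; reaction energies are ranked with their signs, the more negative being the lower, and not ranked at 1.0 kcal/mol or less apart; either member's reaction energy is a difference between the separate, relaxed molecules of the two sides: right-hand side less left-hand side; the reaction energies compared are electronic ones, from the single level B3LYP-D3(BJ)/def2-SVP. In the gas phase, -49.1 kcal/mol is computed as the reaction energy of the propyl member, -48.9 kcal/mol as that of the cyclopropyl member; with a difference of 0.2 kcal/mol no lower member is named. The reaction energies in a conductor-like polarizable continuum model of acetonitrile are -46.4 kcal/mol (the propyl member) and -45.2 kcal/mol (the cyclopropyl member); the propyl member's reaction energy is the lower of the two, by 1.2 kcal/mol. The difference, the cyclopropyl member's reaction energy less the propyl member's, is itself a reaction energy: that of a formal exchange, the cyclopropyl member's reaction run forwards and the propyl member's run backwards. Between the gas phase and the conductor-like model of acetonitrile the shifts in reaction energy are +2.7 kcal/mol for the propyl member, +3.7 kcal/mol for the cyclopropyl member; with its sign, the difference is +0.2 kcal/mol before and +1.2 kcal/mol after the change, 1.0 kcal/mol apart. In this class, where 113 pairs of 146 reactions are counted, a reaction energy shifts by 4.2 kcal/mol in the median, a difference by 1.0 kcal/mol (sizes only); eight in ten differences change by 1.7 kcal/mol at most; a lower member can be named in the gas phase in 82 pairs: in the conductor-like model of acetonitrile the same member is lower in 71, the other in 1, and the call is too close in 10; this pair was itself counted. Given a further pair from this class, take the difference as it stands in the gas phase and use that value in the conductor-like model of acetonitrile: eight pairs out of ten stay within 1.7 kcal/mol; of the 82 ranked pairs the ranking survives in 71; one reaction energy alone shifts by 4.2 kcal/mol in the median, at least double the 1.0 kcal/mol of a difference; the counts compare one setting with the other and give no verdict on the continuum model. Carried over unchanged, this pair's difference would be off by 1.0 kcal/mol, within the 1.7 kcal/mol allowed; and a ranking is possible in the conductor-like model of acetonitrile (the propyl member lower) but not in the gas phase.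

How often such an estimate holds was counted on some computed cases of the class; for further cases it may hold less often.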